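Bonds to account for in `C[C:1](=[O:4])/[C:9](C1CCC1)=[C:7](/C)[CH3:6]>>C/[C:1]([OH:4])=[C:9](\C1CCC1)[C:7](C)=[CH2:6]`: H6-O4 forms and H6-C6 breaks. As drawn, from left to right, this step is a [1,5] sigmatropic shift of hydrogen from a methyl group, cis to the carbonyl group, to the oxygen of an enone or enal, giving a dienol.

Left side, for my own reference: an open-chain ketone, with O4 double-bonded to C1 and a tetrasubstituted alkene, C7-C9, attached to C1 through C9. Right side: an open-chain dienol, an isomer of the ketone, with a hydroxyl group on C1 and two carbon-carbon double bonds, C9-C1 and C6-C7, joined through C7-C9. H6 starts as one of the three hydrogens on the methyl carbon C6 and ends as the hydrogen of the hydroxyl group on O4. The heavy-atom chain between those two ends runs O4, C1, C9, C7, C6. Along it, C1-O4 drops to a single bond, C9-C1 rises to a double bond, C7-C9 drops to a single bond, and C6-C7 rises to a double bond. C6 ends as a terminal methylene carbon with two hydrogens. At the reacting atoms, C1 carries a methyl group, C9 carries the cyclobutyl ring, and C7 carries a second methyl group. Across the new C9-C1 double bond, the product as drawn has O4 cis to C7. Neither side carries a formal charge.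

A single level serves throughout, B3LYP-D3(BJ)/def2-SVP in the gas phase, for geometries and harmonic frequencies too; in this class one molecule becomes another; both reaction energies are differences between the reactant and the product, each at its lowest located minimum, product side less reactant side; free energies are for ideal gases at 298.15 K, each species at 1 atm. For this step the calculation gives a reaction energy of 9.3 kcal/mol in electronic energy and of 9.4 kcal/mol in free energy: its correction is +0.1 kcal/mol. The correction splits into +0.2 kcal/mol from zero-point energy and thermal enthalpy and -0.1 kcal/mol from the entropy term. For the 14,077 computed steps of whatever class in which one molecule becomes another, the largest with 26 non-hydrogen atoms, the middle one of the corrections is 0.0 kcal/mol; four in five stay between -1.7 kcal/mol and +2.8 kcal/mol; for any such step of a class not counted here the electronic reaction energy stands as the estimate; margin 2.8 kcal/mol. Set apart as this class, 153 counted steps show a median correction of +1.3 kcal/mol, with +0.9 kcal/mol to +1.9 kcal/mol for four in five; this step lies under that range. With the class known, add 1.3 kcal/mol to a further step's electronic reaction energy to get the one in free energy, with a margin of 0.6 kcal/mol (how far that range reaches from its median); neither margin says how accurate a reaction energy is at this level: each measures the spread of the correction. This step by the coarser rule: 9.3 kcal/mol unchanged, against 9.4 kcal/mol from the calculation, a gap of 0.1 kcal/mol, inside that rule's margin of 2.8 kcal/mol. By the class's rule the estimate is 9.3 kcal/mol plus 1.3 kcal/mol, or 10.6 kcal/mol: a gap of 1.2 kcal/mol to the computed 9.4 kcal/mol, outside that rule's margin of 0.6 kcal/mol; of the two the rule by the count of molecules lands nearer.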